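`CC(=O)[N-:9]/[N+:7](C)=[N:8]/C.C[C:2]#[C:3]C(F)(F)F`

When one group on an alkyne carbon is exchanged, what changes in this ring closure along with the barrier?

Start with what the drawings settle. Every member takes the same partner, `C/[N:8]=[N+:7](\C)[N-:9]C(C)=O`, a chain of three nitrogens. N9 carries the acetyl group and the negative formal charge, N7 carries a methyl group and the positive formal charge, and N8 carries a methyl group. The other partner is an alkyne with a methyl group on C2 and the varied group on C3; the trifluoromethyl case is written `CC(=O)[N-:9]/[N+:7](C)=[N:8]/C.C[C:2]#[C:3]C(F)(F)F>>CC(=O)[N:9]1[N:7](C)[N:8](C)[C:3](C(F)(F)F)=[C:2]1C`. Two bonds form, N8-C3 and N9-C2, and the reacting atoms make a ring of five atoms at the transition state. In the drawn product, N8-N7 drops to a single bond and C3-C2 drops to a double bond.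

What differs, then? The alkynes are `C[C:2]#[C:3]C(F)(F)F`, `C[C:2]#[C:3]CC`, `C[C:2]#[C:3]SC` and `C[C:2]#[C:3]C(F)F`. The varied group stands directly on C3, an atom that takes a new bond, and C2 keeps its methyl group throughout. Trifluoromethyl, ethyl and difluoromethyl are joined to C3 through carbon, and two of these bear fluorine. Methylthio is joined through sulfur.

A sceptic asks for the terms of any comparison. Barriers are counted from the complex of the two partners; unless something else is named they are given in electronic energy, in the gas phase, at ωB97M-V/def2-TZVP//B3LYP-D3(BJ)/def2-SVP.

How high is the climb with three fluorines on the group, set beside the plain ethyl chain? The barrier in electronic energy above the complex of the two partners at ωB97M-V/def2-TZVP//B3LYP-D3(BJ)/def2-SVP in the gas phase for the trifluoromethyl member, 15.9 kcal/mol, is lower than that for the ethyl member, 18.5 kcal/mol. And the remaining pair, one joined through sulfur and one bearing two fluorines? The barrier in electronic energy above the complex of the two partners at ωB97M-V/def2-TZVP//B3LYP-D3(BJ)/def2-SVP in the gas phase for the methylthio member, 18.0 kcal/mol, and that for the difluoromethyl member, 17.4 kcal/mol, are about the same. Across the series the calculation gives a range of 2.6 kcal/mol between the lowest and the highest value of the barrier in electronic energy above the complex of the two partners at ωB97M-V/def2-TZVP//B3LYP-D3(BJ)/def2-SVP in the gas phase in the series.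

Does the reaction energy change from member to member along with the barrier? The ring closure comes with a reaction energy for the trifluoromethyl member of -51.2 kcal/mol in electronic energy between the minima at the two ends of the path at ωB97M-V/def2-TZVP//B3LYP-D3(BJ)/def2-SVP in the gas phase. Beside it stands a reaction energy for the ethyl member of -49.7 kcal/mol in electronic energy between the minima at the two ends of the path at ωB97M-V/def2-TZVP//B3LYP-D3(BJ)/def2-SVP in the gas phase. Next comes a reaction energy for the methylthio member of -50.8 kcal/mol in electronic energy between the minima at the two ends of the path at ωB97M-V/def2-TZVP//B3LYP-D3(BJ)/def2-SVP in the gas phase. The set is completed by a reaction energy for the difluoromethyl member of -50.1 kcal/mol in electronic energy between the minima at the two ends of the path at ωB97M-V/def2-TZVP//B3LYP-D3(BJ)/def2-SVP in the gas phase.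

That leaves the saddle point itself, and the measure has to be named. Bond orders are Wiberg bond orders in the IAO basis, at B3LYP-D3(BJ)/def2-SVP. How far has the reaction come there? The transition state is early in all four members. Does the link through sulfur alter the share of the change? On average the two forming bonds stand at 29% of their change in bond order at the transition state of the trifluoromethyl member, and on average the two forming bonds stand at 29% of their change in bond order at the transition state of the methylthio member.

Which of the two new bonds has come further in each member? For the ethyl chain, N8-C3 and N9-C2 are about equally far along at the transition state of the ethyl member, with a synchronicity of 0.96 at the transition state of the ethyl member. Do the distances tell the same thing? N9-C2 at the transition state of the ethyl member, 2.22 Å, is longer than N8-C3, 2.17 Å. Then the link through sulfur needs the same test: N8-C3 at the transition state of the methylthio member, 2.21 Å, and N9-C2, 2.18 Å, are about the same. The evenness of the bond changes there comes out as a synchronicity of 0.99 at the transition state of the methylthio member. For the group with three fluorines, N8-C3 at the transition state of the trifluoromethyl member, 2.17 Å, and N9-C2, 2.20 Å, are about the same. The calculation pairs this with a synchronicity of 0.98 at the transition state of the trifluoromethyl member. What remains is the group with two fluorines: N8-C3 at the transition state of the difluoromethyl member, 2.18 Å, and N9-C2, 2.19 Å, are about the same.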